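At the reactant end of the path stand the two partners of the step. One is the terminal alkyne `[CH:5]#[C:2]C(C)(C)C`: its triple bond joins C2, which carries the tert-butyl group, to C5, which carries the one hydrogen atom. The other is `Cl[B:1](Cl)[Cl:3]`, in which B1 holds three chlorine atoms, among them Cl3, and no further substituent. With the reacting atoms labelled, the step reads `CC(C)(C)[C:2]#[CH:5].Cl[B:1](Cl)[Cl:3]>>CC(C)(C)/[C:2](=[CH:5]/[Cl:3])[B:1](Cl)Cl`. The step drawn here, read from left to right, is a haloboration of an alkyne, boron and the halogen adding to one side over four centres.

Comparing the two sides of the drawing shows which bonds must change. C2-B1 forms, C5-Cl3 forms and B1-Cl3 breaks, so Cl3 moves from boron to carbon. The carbon-carbon link C2-C5, triple on the left, is drawn double on the right. On the right C2 carries boron and the tert-butyl group, C5 carries Cl3 and hydrogen, and B1 keeps two chlorine atoms. C2, C5, B1 and Cl3 are the four centres of the addition. The drawing leaves open where on the path the transition state lies and in what sequence the three bonds change.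

The level is B3LYP-D3(BJ)/def2-SVP in the gas phase, the energies are given in electronic energy and a barrier is counted from the complex of the two partners, unless something else is named, and by bond order is meant the Wiberg bond order in the IAO basis.

Along the path the atoms to look at are C2, B1 and Cl3. At 24% of the stretch of the path in which the bonds change, the electronic energy at B3LYP-D3(BJ)/def2-SVP in the gas phase is 16.3 kcal/mol above the complex of the two partners, with C2-B1 at 2.05 Å (bond order 0.33), C5-Cl3 at 2.71 Å (0.02), B1-Cl3 at 1.82 Å (1.00).

Where does the transition state lie? The transition state lies at 46% of the stretch of the path in which the bonds change. That saddle point carries a 20.0 kcal/mol barrier in electronic energy above the complex of the two partners at B3LYP-D3(BJ)/def2-SVP in the gas phase, and beside it stands a 22.4 kcal/mol barrier in electronic energy above the complex of the two partners at ωB97M-V/def2-TZVP//B3LYP-D3(BJ)/def2-SVP in the gas phase. How far have the three bonds come at the transition state? Early or late is judged here by the bond orders: on average the three forming and breaking bonds have come 41% of their way at the transition state (early under 40%, late over 60%), which makes it central; the place on the way, in per cent of the stretch, is a second measure. Is C2-B1 further along there than C5-Cl3 and B1-Cl3? At the transition state, C2-B1 is further along than C5-Cl3, and at the transition state, C2-B1 is further along than B1-Cl3.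

Do the bonds change together or one after the other? Along the path C5-Cl3 lags behind C2-B1, and along the path B1-Cl3 lags behind C2-B1. Along the path C5-Cl3 and B1-Cl3 change together. Where on the path does each bond reach the middle of its change? C2-B1 reaches half of its change at 34% of the stretch of the path in which the bonds change, C5-Cl3 reaches half of its change at 58% of that stretch, and B1-Cl3 reaches half of its change at 61% of that stretch. The path runs in one stage.

On the far side of the saddle point the atoms to look at are C5, Cl3 and B1. At 99% of the stretch of the path in which the bonds change, the electronic energy at B3LYP-D3(BJ)/def2-SVP in the gas phase is 4.1 kcal/mol below the complex of the two partners, with C2-B1 at 1.56 Å (bond order 0.94), C5-Cl3 at 1.79 Å (0.98), B1-Cl3 at 2.58 Å (0.15). At 99% of that stretch the path is not yet at its end: the energy there lies 7.4 kcal/mol above the minimum at the product end of the path. The calculation gives a -11.5 kcal/mol reaction energy in electronic energy between the minima at the two ends of the path at B3LYP-D3(BJ)/def2-SVP in the gas phase.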